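In `O=[C:3]=[C:4](F)F` two fluorine atoms sit on C4; in `CC[C:4](CC)=[C:3]=O` two ethyl groups sit on the same carbon. Nothing else differs between the two members. In both molecules C4 is doubly bonded to C3, and C3 carries a doubly bonded oxygen. The partner in both cases is `CO[C:8]#[CH:2]`, with a methoxy group on C8 and a hydrogen on C2, the two carbons being joined by a triple bond. The fluoro member runs as `O=[C:3]=[C:4](F)F.CO[C:8]#[CH:2]>>CO[C:8]1=[CH:2][C:3](=O)[C:4]1(F)F`, the ethyl member as `CC[C:4](CC)=[C:3]=O.CO[C:8]#[CH:2]>>CC[C:4]1(CC)[C:3](=O)[CH:2]=[C:8]1OC`. As drawn, two new bonds form, C4-C8 and C3-C2. C4-C3 drops to a single bond, and C2-C8 is a double bond in the drawn product. The product `CO[C:8]1=[CH:2][C:3](=O)[C:4]1(F)F` has a four-membered ring, and `CC[C:4]1(CC)[C:3](=O)[CH:2]=[C:8]1OC` has a ring of the same size. The varied group therefore stands directly on C4, an atom that gains a bond, and right beside C3, which gains a bond as well.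

Three questions are open. How high is the barrier in each member? How far has each new bond come at the transition state? Where does charge sit on the reacting carbons? The barrier needs an energy scale: what follows is electronic energy at ωB97M-V/def2-TZVP on geometries from B3LYP-D3(BJ)/def2-SVP in the gas phase, with each barrier counted from the separated molecules, wherever nothing else is named. Going from the fluoro member to the ethyl member raises the barrier in electronic energy above the separated molecules at ωB97M-V/def2-TZVP//B3LYP-D3(BJ)/def2-SVP in the gas phase by 19.0 kcal/mol, from 2.9 kcal/mol to 21.9 kcal/mol.

The two transition states can now be read side by side. By bond order is meant the Wiberg bond order in the IAO basis, by charge the IAO charge, at B3LYP-D3(BJ)/def2-SVP. The varied group stands on C4. The bond to ask about next is C4-C8, which grows from that very carbon. The share of its change in bond order that C4-C8 has made at the transition state of the fluoro member, 3%, is smaller than that at the transition state of the ethyl member, 18%. The second new bond, C3-C2, grows from the neighbouring carbon. The share of its change in bond order that C3-C2 has made at the transition state of the fluoro member, 25%, is smaller than that at the transition state of the ethyl member, 68%. How evenly do the two new bonds form within each member? C3-C2 is further along than C4-C8 at the transition state of the fluoro member, and at the transition state of the ethyl member, C4-C8 is less advanced than C3-C2. As for the place of each saddle point on the path, the transition state of the fluoro member is early, and the transition state of the ethyl member is central.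

Charge comes next, atom by atom, beginning at the carbon that bears the varied group. The charge on C4 at the transition state of the ethyl member, -0.13 e, is more negative than that at the transition state of the fluoro member, 0.34 e. On its neighbour, the charge on C3 at the transition state of the fluoro member, 0.28 e, and that at the transition state of the ethyl member, 0.29 e, are about the same. On the terminal carbon of the partner, the charge on C2 at the transition state of the ethyl member, -0.22 e, is more positive than that at the transition state of the fluoro member, -0.28 e. The methoxy-bearing carbon of the partner carries 0.24 e on C8 at the transition state of the fluoro member and 0.26 e on C8 at the transition state of the ethyl member.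

Where does the step end? The reaction energy in electronic energy between the separate, relaxed molecules of the two sides at ωB97M-V/def2-TZVP//B3LYP-D3(BJ)/def2-SVP in the gas phase for the fluoro member, -86.1 kcal/mol, is lower than that for the ethyl member, -61.7 kcal/mol. For comparison, the barrier in electronic energy above the separated molecules at B3LYP-D3(BJ)/def2-SVP in the gas phase for the fluoro member, -2.3 kcal/mol, is lower than that for the ethyl member, 14.6 kcal/mol. Does the barrier go along with the share of its change in bond order that C3-C2 has made at the transition state?

In this pair the lower barrier in electronic energy above the separated molecules at ωB97M-V/def2-TZVP//B3LYP-D3(BJ)/def2-SVP in the gas phase goes with the smaller share of its change in bond order that C3-C2 has made at the transition state.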